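Look first at what the forecaster could see: the structures, the bonds that change, the level and the medium. What could it not see? Any number of the calculation. You start from the same place, so take the step with its atoms labelled: `CNC(=O)/[C:6](=[CH:3]\COC[CH:7]=[CH2:4])[CH:2]=[CH2:9]>>CNC(=O)[C:6]1=[CH:2][CH2:9][CH2:4][C@H:7]2COC[C@H:3]21`. The step drawn here, read from left to right, is an intramolecular Diels-Alder reaction.

Read the drawing before anything else. The chain C9, C2, C6, C3 holds two double bonds, C2-C9 and C3-C6, and the methylamide group stands on C6. A three-atom ether tether links C3 to C7, and C7-C4 is the double bond of the vinyl group at its other end. Two bonds form, C3-C7 and C9-C4. C6-C2 rises to a double bond, and C3-C6, C2-C9 and C7-C4 each drop to a single bond. The product holds a six-membered carbocycle fused to a five-membered ring that contains the oxygen.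

What can you reason from that alone? The forecaster reasoned that the vinyl group carried no activating group. It reasoned that the amide could polarize neither end strongly. The forecaster judged the step to be thermal and nearly neutral. It expected the cost to come from lost conjugation and from building the five-membered ring in the transition state. From those costs it reasoned toward one figure for the barrier.

And the two new bonds? The forecaster reasoned that the short tether would pull C3 and C7 together, so C3-C7 should be the more advanced bond and the shorter one. C9 and C4 were thought to be the more flexible pair, and that bond should stay longer at the transition state. The forecaster reasoned toward a figure for each of the two lengths.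

Where on the path should the saddle point sit? The forecaster judged the ring closure to be close to thermoneutral in character, and it concluded that the saddle point should lie near the middle.

Now turn to the calculation. How high is the climb? The level is ωB97M-V/def2-TZVP//B3LYP-D3(BJ)/def2-SVP in the gas phase, the energies are given in electronic energy and a barrier is counted from the minimum at the reactant end of the path, unless something else is named. The calculation arrives at a 23.0 kcal/mol barrier in electronic energy above the minimum at the reactant end of the path at ωB97M-V/def2-TZVP//B3LYP-D3(BJ)/def2-SVP in the gas phase. The blind forecast of 25.0 kcal/mol for the barrier in electronic energy above the minimum at the reactant end of the path at ωB97M-V/def2-TZVP//B3LYP-D3(BJ)/def2-SVP in the gas phase lies 2.0 kcal/mol over the calculated value and counts as a hit. Over the whole step you get a reaction energy that comes to -38.5 kcal/mol in electronic energy between the minima at the two ends of the path at ωB97M-V/def2-TZVP//B3LYP-D3(BJ)/def2-SVP in the gas phase. At this level the ring closure runs further downhill than the forecaster's guess of close to thermoneutral.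

Back to the geometry, then, and the two new bonds. The optimised structure has C3-C7 at 2.24 Å at the transition state. The forecast of 2.15 Å for C3-C7 is 0.09 Å shorter than the calculated value and counts as a hit. The other new bond comes in as C9-C4 at 2.30 Å. The forecast of 2.35 Å for C9-C4 is 0.05 Å longer than the calculated value and counts as a hit. Set side by side, C9-C4 at the transition state, 2.30 Å, is longer than C3-C7, 2.24 Å. The finished rings carry C3-C7 at 1.56 Å at the product end of the path and C9-C4 at 1.54 Å.

Lengths alone leave the position on the path open, so you need a second scale. Here it is: by bond order is meant the Wiberg bond order in the IAO basis, by charge the IAO charge, at B3LYP-D3(BJ)/def2-SVP. The two new bonds show C3-C7 with a bond order of 0.31 at the transition state and C9-C4 with a bond order of 0.34. Along the four-carbon chain you find C6-C2 with a bond order of 1.32, C3-C6 with a bond order of 1.46 and C2-C9 with a bond order of 1.55. The vinyl pair stands at C7-C4 with a bond order of 1.54.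

How do the changes run along the path? Along the path the bonds change in one stage, and the calculation assigns a synchronicity of 0.98 at the transition state. C3-C7 stands at 32% of its change in bond order at the transition state, and C9-C4 stands at 34% of its change in bond order. The two forming bonds have made 33% of their change in bond order on average.

So where on the path does the saddle point stand? The blind forecast that the transition state would be central does not hold: the saddle point is early.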